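Look at the reactant `C[C@@H](N)CC(O)=C=O` with me, and keep the labelled drawing `C[C@@H:9](N)C[C:2](O)=[C:4]=O` beside it. What sits on the reacting atoms? C9 carries a methyl group, an amino group, the hydrogen H9 and a methylene group. That methylene links C9 to C2. C2 bears a hydroxyl group and is drawn with a double bond to C4, and C4 is drawn with a double bond to its own oxygen.

Now read the product `C[C@@:9]1(N)C[C@:2]1(O)[CH:4]=O`. What has to happen? The C9-H9 bond breaks. The C4-H9 bond forms, which turns C4 into the carbon of an aldehyde group. The C9-C2 bond forms, and with the methylene between these two carbons the product holds a ring of three carbon atoms. The C2-C4 bond drops to a single bond. At the saddle point the reacting atoms C9, H9, C4 and C2 form a ring of four atoms.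

The saddle point and the minima on both sides were optimised at B3LYP-D3(BJ)/def2-SVP; each other level enters as a single point on those structures. Two questions are open. How high is the barrier at each level? How does each other level differ from the geometry's own?

You need a convention before any energy: barriers are counted from the minimum at the reactant end of the path; unless something else is named they are given in electronic energy, in the gas phase, at B3LYP-D3(BJ)/def2-SVP.

Taking the levels one after another, the barrier in electronic energy above the minimum at the reactant end of the path in the gas phase, always with the saddle point and the minima on both sides as optimised at B3LYP-D3(BJ)/def2-SVP, comes to 24.4 kcal/mol at B3LYP-D3(BJ)/def2-SVP, 33.6 kcal/mol at M06-2X/def2-TZVP and 33.3 kcal/mol at ωB97M-V/def2-TZVP.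

What about the energy of the reaction itself? The geometry's own level has a reaction energy in electronic energy between the minima at the two ends of the path at B3LYP-D3(BJ)/def2-SVP in the gas phase that comes to -9.2 kcal/mol. Next you meet a reaction energy in electronic energy between the minima at the two ends of the path at M06-2X/def2-TZVP//B3LYP-D3(BJ)/def2-SVP in the gas phase that comes to -9.0 kcal/mol. The third level yields a reaction energy in electronic energy between the minima at the two ends of the path at ωB97M-V/def2-TZVP//B3LYP-D3(BJ)/def2-SVP in the gas phase that comes to -7.9 kcal/mol.

Now the shifts, in the same order. For this saddle point, in electronic energy in the gas phase, the change from B3LYP-D3(BJ)/def2-SVP to M06-2X/def2-TZVP//B3LYP-D3(BJ)/def2-SVP raises the barrier, counted from the minimum at the reactant end of the path, by 9.3 kcal/mol. And for the remaining level, in electronic energy in the gas phase, the change from B3LYP-D3(BJ)/def2-SVP to ωB97M-V/def2-TZVP//B3LYP-D3(BJ)/def2-SVP raises the barrier, counted from the minimum at the reactant end of the path, by 8.9 kcal/mol.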